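The diene `Br[C:9]([CH:5]=[CH2:3])=[CH2:1]` has four carbons in a row: C1, C9, C5 and C3. Bromine sits on the inner carbon C9, right beside the methylene end C1, while the other methylene end C3 is joined to C5, which bears only hydrogen. The imine `C/[N:6]=[CH:7]/c1cccc(F)c1` has a methyl group on N6 and a fluorophenyl ring on C7.

Which end of the diene goes to which end of the imine? Two pairings exist. In the one named meta, C1-C7 forms and C3-N6 forms, as drawn in `Br[C:9]([CH:5]=[CH2:3])=[CH2:1].C/[N:6]=[CH:7]/c1cccc(F)c1>>C[N:6]1[CH2:3][CH:5]=[C:9](Br)[CH2:1][C@H:7]1c1cccc(F)c1`. In the one named para, C3-C7 forms and C1-N6 forms, as drawn in `Br[C:9]([CH:5]=[CH2:3])=[CH2:1].C/[N:6]=[CH:7]/c1cccc(F)c1>>C[N:6]1[CH2:1][C:9](Br)=[CH:5][CH2:3][C@H:7]1c1cccc(F)c1`. In either pairing C7-N6, C1-C9 and C3-C5 drop to single bonds, and C5-C9 rises to a double bond. The product ring has six atoms. The meta ring holds C1 between C9 and C7, and the para ring holds C1 between C9 and N6. Each pairing can run endo or exo, which makes four named paths. The endo meta path gives `CN1CC=C(Br)C[C@H]1c1cccc(F)c1`, the exo meta path gives `CN1CC=C(Br)C[C@@H]1c1cccc(F)c1`, and both para paths give `CN1CC(Br)=CC[C@H]1c1cccc(F)c1`. The meta products are drawn as mirror images, but the hand is arbitrary, as each path gives both enantiomers.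

Which of the four should have the lowest barrier? The forecaster reasoned that the fluorophenyl ring would make C7 the electrophilic end of the imine. It reasoned that the bromine on C9 would concentrate nucleophilic character on the adjacent terminus C1. The forecaster expected that the best orbital match would then be C1 bonding to C7. The para pairing should put the less nucleophilic C3 onto C7, and it should set the forming C1-N6 bond beside the carbon with the bromine. The forecaster thought that halogen and nitrogen lone pairs would repel each other there. The forecaster expected that both effects would raise the para barriers. Contact between the aryl ring and the diene should favour endo within each pairing. The forecaster judged that the pairing would matter more than endo or exo. The forecaster expected that the barriers would rise from endo meta through exo meta and endo para to exo para.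

The level is ωB97M-V/def2-TZVP//B3LYP-D3(BJ)/def2-SVP in the gas phase, the energies are given in electronic energy and a barrier is counted from the separated molecules, unless something else is named. The blind forecast that the barriers would rise in the order the endo meta path, the exo meta path, the endo para path and the exo para path does not hold: in rising order of the barrier in electronic energy above the separated molecules at ωB97M-V/def2-TZVP//B3LYP-D3(BJ)/def2-SVP in the gas phase: the exo meta path, 20.7 kcal/mol, and the exo para path, 21.7 kcal/mol, about the same; the endo meta path, 22.9 kcal/mol; the endo para path, 25.6 kcal/mol.

Now the gaps, pair by pair. Within the exo pair, the barrier in electronic energy above the separated molecules at ωB97M-V/def2-TZVP//B3LYP-D3(BJ)/def2-SVP in the gas phase of the exo meta path and that of the exo para path lie 1.0 kcal/mol apart, which counts as about the same. The exo meta path and the exo para path lie too close to name a winner. Turning to the endo meta path, the barrier in electronic energy above the separated molecules at ωB97M-V/def2-TZVP//B3LYP-D3(BJ)/def2-SVP in the gas phase of the endo meta path lies 2.2 kcal/mol above that of the exo meta path. For the endo para path, the barrier in electronic energy above the separated molecules at ωB97M-V/def2-TZVP//B3LYP-D3(BJ)/def2-SVP in the gas phase of the endo para path lies 4.9 kcal/mol above that of the exo meta path.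

Do the product rings differ in energy? In rising order of the reaction energy in electronic energy between the separate, relaxed molecules of the two sides at ωB97M-V/def2-TZVP//B3LYP-D3(BJ)/def2-SVP in the gas phase: the endo meta path, -33.7 kcal/mol, and the exo meta path, -33.7 kcal/mol, and the endo para path, -33.3 kcal/mol, and the exo para path, -33.3 kcal/mol, about the same.

The transition states come next, and with them bond orders and charges. The charges are IAO charges and the bond orders are of Wiberg's kind, in the IAO basis, at B3LYP-D3(BJ)/def2-SVP. The transition state is early in all four paths. In the meta pairing, on average the two forming bonds stand at 38% of their change in bond order at the transition state of the endo meta path, and on average the two forming bonds stand at 36% of their change in bond order at the transition state of the exo meta path. In the para pairing, on average the two forming bonds stand at 39% of their change in bond order at the transition state of the endo para path, and on average the two forming bonds stand at 36% of their change in bond order at the transition state of the exo para path.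

How do the two new bonds of one path compare? In the endo and exo meta paths, at the transition state of the endo meta path, C3-N6 is further along than C1-C7, and at the transition state of the exo meta path, C3-N6 is further along than C1-C7. In the para paths, at the transition state of the endo para path, C3-C7 is less advanced than C1-N6, and at the transition state of the exo para path, C3-C7 is less advanced than C1-N6. The two meta paths show a synchronicity of 0.53 at the transition state of the endo meta path and a synchronicity of 0.51 at the transition state of the exo meta path. The two para paths show a synchronicity of 0.61 at the transition state of the endo para path and a synchronicity of 0.47 at the transition state of the exo para path.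

The charges on the two imine atoms come next. The endo paths show C7 with a charge of 0.01 e at the transition state of the endo meta path and C7 with a charge of 0.01 e at the transition state of the endo para path. The exo paths show C7 with a charge of -0.01 e at the transition state of the exo meta path and C7 with a charge of -0.02 e at the transition state of the exo para path. For the nitrogen, the endo paths show N6 with a charge of -0.20 e at the transition state of the endo meta path and N6 with a charge of -0.21 e at the transition state of the endo para path. The exo paths show N6 with a charge of -0.18 e at the transition state of the exo meta path and N6 with a charge of -0.18 e at the transition state of the exo para path.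

One further comparison remains, with the barriers from the method behind the geometries. The calculation also shows a 14.0 kcal/mol barrier in electronic energy above the separated molecules at B3LYP-D3(BJ)/def2-SVP in the gas phase on the exo meta path. Beside it stands a 14.2 kcal/mol barrier in electronic energy above the separated molecules at B3LYP-D3(BJ)/def2-SVP in the gas phase on the exo para path. Next comes a 15.8 kcal/mol barrier in electronic energy above the separated molecules at B3LYP-D3(BJ)/def2-SVP in the gas phase on the endo meta path. Then comes an 18.7 kcal/mol barrier in electronic energy above the separated molecules at B3LYP-D3(BJ)/def2-SVP in the gas phase on the endo para path.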